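`CC(=O)N(C)[C:9]1=[C:3](C)[O:1][C:7](=[O:6])[C:8]1=[O:2]`

A nitrogen carrying a methyl group and an acetyl group sits on C9, and a methyl group sits on C3, in the reaction `CC(=O)N(C)[C:9]1=[C:3](C)[O:1][C:7](=[O:6])[C:8]1=[O:2]>>CC(=O)N(C)[C:9]([C:3](C)=[O:1])=[C:8]=[O:2].[C-:7]#[O+:6]`. The step drawn here, read from left to right, is a loss of carbon monoxide from a furan-2,3-dione to an alpha-oxoketene. The reactant `CC(=O)N(C)[C:9]1=[C:3](C)[O:1][C:7](=[O:6])[C:8]1=[O:2]` is built on a five-membered ring of C9, C3, O1, C7 and C8. C9 is double-bonded to C3. C3 bears its methyl group and is joined to the ring oxygen O1. O1 is joined to C7, a carbonyl carbon that carries O6. C7 is joined to C8, a second carbonyl carbon that carries O2, and C8 is joined in turn to C9. The two carbonyl carbons are neighbours in the ring, and C7 has O1 and C8 as its only neighbours besides O6. The nitrogen stands outside the ring, and the bonds to its methyl and acetyl groups are the same on both sides of the reaction as drawn.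

Two bonds break, O1-C7 and C7-C8, and these are the two ring bonds of C7. The five-membered ring opens, and C7 departs with O6 as carbon monoxide `[C-:7]#[O+:6]`, where C7-O6 rises to a triple bond, drawn with a formal negative charge on C7 and a formal positive charge on O6. In the open-chain product `C[C:3](=[O:1])[C:9](=[C:8]=[O:2])N(C)C(C)=O`, O1-C3 rises to a double bond, and C3 is now the carbonyl carbon of an acetyl group. C9-C3 drops to a single bond. C8-C9 rises to a double bond, and C8 now stands between C9 and O2 in the ketene unit. C8-O2 is drawn double on both sides. C9 now bears the nitrogen, the acetyl group and the ketene carbon C8.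

Both barriers count from the reactant at its lowest located minimum, at B3LYP-D3(BJ)/def2-SVP in the gas phase, with geometries and harmonic frequencies of that level; in this class one molecule passes through the saddle point. Zero-point energy is what a molecule's vibrations keep at absolute zero; a barrier takes in its change from starting point to saddle point. This reaction's barrier: 29.3 kcal/mol in electronic energy, 26.5 kcal/mol with zero-point energy; the correction is -2.8 kcal/mol. 313 reactions of the class are counted: their median correction is -2.8 kcal/mol, and four of five run from -3.0 kcal/mol to -2.5 kcal/mol. Taking 2.8 kcal/mol off the electronic barrier of each of these reactions gave the one with zero-point energy to within 0.3 kcal/mol in at least four cases in five: the margin to keep. For this reaction the median correction gives 26.5 kcal/mol, the computed barrier 26.5 kcal/mol: a gap of 0.0 kcal/mol, inside the margin.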